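A cyclopropane carries an acetyl group on one ring carbon and a formyl group on the neighbouring ring carbon: `O=CC1C[CH:4]1[C:9](=O)[CH3:5]>>O=CC1C[CH2:4]1.O=[C:9]=[CH2:5]`. A carbon-hydrogen bond forms, a carbon-carbon bond breaks, a carbon-hydrogen bond breaks and a carbon-carbon single bond becomes a double bond: this pattern the step shares with the other members of its class, steps that start from one molecule, all from two public data sets, all recomputed at one level. Of a structure only the changing bonds, and which of them have an atom in common, decide on membership; 10 non-hydrogen atoms is the largest member's size.

Labels, for later me. C4 is the ring carbon that bears the acetyl group: besides its two ring bonds it has C9 and one hydrogen. One ring neighbour of C4 holds the formyl group, and the other is the ring methylene. C9 is the ketone carbonyl carbon, double-bonded to its oxygen and single-bonded to C4 and C5. C5 is the methyl carbon of the acetyl group, and H5 is one of its three hydrogens.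

Now the changes, with one molecule on the left and two on the right. C5-H5 breaks and C4-H5 forms. C4-C9 breaks, and that cuts the acetyl carbon off the ring. C5-C9 rises to a double bond. At the saddle point C4, C9, C5 and H5 form a ring of four atoms. New on the right are two molecules: ketene, where C9 has double bonds to C5 and to its oxygen and C5 bears two hydrogens, and cyclopropanecarbaldehyde, where C4 bears two hydrogens.

One level throughout, B3LYP-D3(BJ)/def2-SVP, gas phase, geometries and harmonic frequencies included; in this class one molecule passes through the saddle point; each barrier is taken from the minimum at the reactant end of the path. At absolute zero the vibrations still hold energy, the zero-point energy; its change up to the saddle point corrects the electronic barrier. With zero-point energy the barrier of this step reads 83.3 kcal/mol, in electronic energy 87.7 kcal/mol: they differ by the correction, -4.4 kcal/mol. 270 steps counted for the class: a median correction of -3.7 kcal/mol, four in five between -5.7 kcal/mol and -2.9 kcal/mol; this step's correction lies inside that range. To estimate a further step of this class, take 3.7 kcal/mol off its electronic barrier and expect to be within 2.0 kcal/mol, as for at least four in five counted steps. What the median correction gives here, 84.0 kcal/mol, misses the computed 83.3 kcal/mol by 0.7 kcal/mol: inside the margin.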